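A: The same atoms stay bonded to the same partners on both sides of this step, and one drawing serves for start and end alike: `c1cccc(c1Cl)[C@@H:10]([c:7]1cc(Cl)c[cH:3][c:8]1-[n:6]1[cH:9]c(n[c:1]1[CH3:5])C)N`.

B: The moving part is N6-C8, which joins an imidazole ring to a benzene ring with a chlorine opposite C8.

A: The step is a rotation around the bond linking two aromatic rings, through the flat form.

B: Next to the axis, C7 bears a branched alkyl carbon, C3 bears a hydrogen, C1 bears a methyl group and C9 bears a hydrogen. That branched carbon holds an amino group, H10 and a chlorophenyl ring. The imidazole ring also has a methyl group on the carbon beside C9, away from the axis.

A: The energies and coordinates stem from a neural network potential, OrbMol v2.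

B: Which way round do the rings go on this path? Going through the plane brings C1 past C3 and C9 past C7.

A: A second flat form, C1 beside C7, was left out.

B: A forecast came first, made from the drawing and the motion alone. Can you retell its reasoning?

A: The forecaster reasoned that the methyl group on C1 and the bulky benzylic carbon on C7 held the rings close to perpendicular at the start, with some conjugation and contact between the amine or benzylic hydrogen and the imidazole face pulling the geometry a little away from that. The computed path, the forecaster judged, avoided the far worse meeting of methyl and benzylic carbon, yet it still forced hydrogen-against-group contacts on both sides at once, much as a doubly ortho-substituted biaryl suffered in passing through its anti arrangement. The outward splay of the five-membered ring seemed to relieve both contacts substantially, while the short carbon-nitrogen bond gave some of that relief back. In-plane bending of the rings and a turn of the benzylic group, bringing H10 towards H9, looked able to ease the strain further. Lost conjugation counted for little, and the flat form regained some of it. The branched group was judged to add some cost over a plain methyl, and on that reasoning the forecaster committed to a figure for the barrier.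

B: Now the calculation. How far do the rings turn? The angle between the two ring planes is about 65° in the starting form, 2° at the top of the barrier and about 75° in the final form. The guess of 79° for the twist at the start was about 14° too wide.

A: The dihedral angle C1-N6-C8-C7 measures -176° at the top of the barrier. What happens at the axis itself? In the starting form N6-C8 is 1.42 Å, at the top of the barrier 1.44 Å, in the final form 1.43 Å. The angle C9-N6-C8 goes from 126° through 127° at the top of the barrier to 126°.

B: Which contacts appear along the way? Where C1 passes C3, H5···H3 closes to 1.95 Å at the top of the barrier. Where C9 passes C7, the nearest approach is H9···H10 at 1.78 Å.

A: The potential was trained to match ωB97M-V/def2-TZVPD.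

B: Then the energies remain.

A: Barriers start from the starting minimum, as gas-phase electronic energy.

B: The turn about N6-C8 demands a climb of 16.5 kcal/mol to the saddle point.

A: One initial conformer lies behind the barrier.

B: How do the two ends compare? End minus start comes to 0.7 kcal/mol, and the two count as level.

A: And the forecast of the energy? For the barrier the forecast came to 14.0 kcal/mol, 2.5 kcal/mol too low.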